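In the reactant `CC(C)O[C-:3]([C:6](C)=[CH2:9])[N+:7](C)=[CH2:4]`, the carbon C3 carries the formal negative charge and three substituents: an isopropoxy group, bonded through its oxygen, the nitrogen N7 and the alkene carbon C6. N7 carries the formal positive charge, a methyl group and a double bond to the methylene end C4. C6 carries a methyl group and a double bond to a second methylene end, C9. The product is `CC(C)O[C:3]1=[C:6](C)[CH2:9][CH2:4][N:7]1C`. The step drawn here, read from left to right, is a 1,5-electrocyclisation of a C-vinyl azomethine ylide. The product side has one new bond, C4-C9, which joins the two methylene ends. No bond between two atoms is gone as drawn. C6-C9 drops to a single bond. C3-C6 rises to a double bond. N7-C4 drops to a single bond. The product is neutral as drawn, with no formal charge at C3 or N7. Its ring has five members, four carbons and one nitrogen. Within that ring, N7 is bonded to C4, C4 to C9, C9 to C6, C6 to C3, and C3 to N7. At the double bond of the product, C3 bears the isopropoxy group and C6 bears the methyl group. C4 and C9 are both methylene carbons on the product side.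

The two levels differ in how the energy is computed, not in the structures: the geometries are those of B3LYP-D3(BJ)/def2-SVP; electronic energies in the gas phase are used throughout; each reaction energy is taken between the reactant and the product, each at its lowest located minimum. At M06-2X/def2-TZVP this step's reaction energy is -48.3 kcal/mol; at ωB97M-V/def2-TZVP it is -52.1 kcal/mol; that is a shift of -3.8 kcal/mol. Over 169 counted steps of this class, the shift has its median at -3.5 kcal/mol; -4.4 kcal/mol to -2.1 kcal/mol holds eight of ten; among those counted, this step lies inside that span. As to a further step of the class, take 3.5 kcal/mol off the value at M06-2X/def2-TZVP, and the result estimates that step's reaction energy at ωB97M-V/def2-TZVP, allowing 1.4 kcal/mol, as far as that span reaches from the median; the margin tells how well the one level can stand in for the other in this class, not how accurate either is. Worked on this step, -48.3 kcal/mol less 3.5 kcal/mol makes -51.8 kcal/mol, against -52.1 kcal/mol at ωB97M-V/def2-TZVP, 0.3 kcal/mol away, inside the margin; the rule aside, 3.8 kcal/mol separates the value at M06-2X/def2-TZVP from the value at ωB97M-V/def2-TZVP.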